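Which bonds have to be made and broken in `CC[N+:1](=[CH2:7])[O-:6].S=[C:2]=[N:9]c1ccccc1>>CC[N:1]1[CH2:7][N:9](c2ccccc2)[C:2](=S)[O:6]1`? Two bonds form, C7-N9 and O6-C2. C7-N1 drops to a single bond, and N9-C2 drops to a single bond as well. No pair of atoms bonded on the left comes apart on the right, so the two molecules join at both ends.

On the left, N1 carries the ethyl group and a formal positive charge, O6 carries a formal negative charge, and C7 is a methylene end. N9 carries the phenyl group, and C2 stands between N9 and the sulfur. On the right, N1, C7, N9, C2 and O6 stand in a five-membered ring with no formal charges, and the carbon-sulfur double bond is drawn on both sides.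

What kind of step is this? As drawn, from left to right, this step is a 1,3-dipolar cycloaddition of a nitrone to an isothiocyanate. This way round at the carbon-nitrogen double bond is one of several ways in which these two partners could add: at either double bond of the isothiocyanate group, and either way round at each; calculation alone does not settle which way such partners take in an experiment.

Which structures do the energies rest on? The saddle point and the minima on both sides were optimised at B3LYP-D3(BJ)/def2-SVP, and every other level met below is a single point on those geometries. At the saddle point the reacting atoms form a ring of five atoms, and its shape is exo.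

How high does the saddle point stand at the level of its own geometry? Here the level is B3LYP-D3(BJ)/def2-SVP in the gas phase, energies are told in electronic energy and a barrier is measured from the separated molecules, save where something else is named. The saddle point comes with a barrier of 10.4 kcal/mol in electronic energy above the separated molecules at B3LYP-D3(BJ)/def2-SVP in the gas phase.

What does the same saddle point cost at the other levels? One single point gives a barrier of 19.1 kcal/mol in electronic energy above the separated molecules at B3LYP/def2-SVP//B3LYP-D3(BJ)/def2-SVP in the gas phase. A second yields a barrier of 10.4 kcal/mol in electronic energy above the separated molecules at ωB97X-D/def2-SVP//B3LYP-D3(BJ)/def2-SVP in the gas phase. The third comes to a barrier of 13.1 kcal/mol in electronic energy above the separated molecules at ωB97X-D/6-311+G(d,p)//B3LYP-D3(BJ)/def2-SVP in the gas phase. The fourth brings a barrier of 7.6 kcal/mol in electronic energy above the separated molecules at M06-2X/6-31G(d)//B3LYP-D3(BJ)/def2-SVP in the gas phase.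

How far apart do the two sides of the reaction lie? The level of the geometry assigns the step a reaction energy of -23.2 kcal/mol in electronic energy between the separate, relaxed molecules of the two sides at B3LYP-D3(BJ)/def2-SVP in the gas phase. The single points come in the same order, beginning with a reaction energy of -14.7 kcal/mol in electronic energy between the separate, relaxed molecules of the two sides at B3LYP/def2-SVP//B3LYP-D3(BJ)/def2-SVP in the gas phase. Next stands a reaction energy of -29.8 kcal/mol in electronic energy between the separate, relaxed molecules of the two sides at ωB97X-D/def2-SVP//B3LYP-D3(BJ)/def2-SVP in the gas phase. Then comes a reaction energy of -24.9 kcal/mol in electronic energy between the separate, relaxed molecules of the two sides at ωB97X-D/6-311+G(d,p)//B3LYP-D3(BJ)/def2-SVP in the gas phase. The last of the four is a reaction energy of -32.8 kcal/mol in electronic energy between the separate, relaxed molecules of the two sides at M06-2X/6-31G(d)//B3LYP-D3(BJ)/def2-SVP in the gas phase.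

How far does each barrier lie from the one at the geometry's own level? Taking the single points in the order used above, from B3LYP-D3(BJ)/def2-SVP to B3LYP/def2-SVP//B3LYP-D3(BJ)/def2-SVP the barrier, counted from the separated molecules, rises by 8.7 kcal/mol; both barriers are in electronic energy in the gas phase. For the second, from B3LYP-D3(BJ)/def2-SVP to ωB97X-D/def2-SVP//B3LYP-D3(BJ)/def2-SVP the barrier, counted from the separated molecules, moves by 0.0 kcal/mol: the two values count as about the same; both barriers are in electronic energy in the gas phase. For the third, from B3LYP-D3(BJ)/def2-SVP to ωB97X-D/6-311+G(d,p)//B3LYP-D3(BJ)/def2-SVP the barrier, counted from the separated molecules, rises by 2.7 kcal/mol; both barriers are in electronic energy in the gas phase. For the fourth, from B3LYP-D3(BJ)/def2-SVP to M06-2X/6-31G(d)//B3LYP-D3(BJ)/def2-SVP the barrier, counted from the separated molecules, falls by 2.8 kcal/mol; both barriers are in electronic energy in the gas phase.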